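Take the reaction as drawn, `Fc1ccc([N:1]=[N+:3]=[N-:8])cc1.CS[C:2]#[C:4]C>>CS[c:2]1[n:1](-c2ccc(F)cc2)[n:3][n:8][c:4]1C`, and read off what sits on the reacting atoms. What does the azide `[N-:8]=[N+:3]=[N:1]c1ccc(F)cc1` carry? Its chain of three nitrogens runs N1, N3, N8. N1 bears a phenyl ring, and that ring has a fluorine para to the nitrogen. N3 is the central atom and carries the formal positive charge. N8 is the terminal atom, carries the formal negative charge and bears no substituent. And the alkyne `C[C:4]#[C:2]SC`, what does it carry? Its triple bond joins C2 and C4. C2 bears a methylthio group, attached through sulfur. C4 bears a methyl group. You therefore have an alkyne whose two ends carry different groups, and an azide whose two end nitrogens differ as well.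

As drawn, from left to right, this step is a 1,3-dipolar cycloaddition of an azide to an alkyne.

Now follow the labelled atoms into the product. Which atoms meet? N1, with its fluorophenyl group, meets C2, with its methylthio group, and the new bond is N1-C2. N8, the bare terminal nitrogen, meets C4, with its methyl group, and the new bond is N8-C4. That makes two bonds forming in this one step.

What do you get? The product `CS[c:2]1[c:4](C)[n:8][n:3][n:1]1-c1ccc(F)cc1` holds a five-membered triazole ring. Walk round it and you pass C2, N1, N3, N8 and C4, and then you are back at C2. Which groups end up side by side? The fluorophenyl group on N1 and the methylthio group on C2 now stand on neighbouring ring atoms. The methyl group on C4 has N8 as its neighbour in the ring, and N8 still bears no substituent. N3 sits between N1 and N8, also with no substituent.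

What happens to the bonds that were already there? As drawn, nothing is cut. C2-C4, the triple bond of the alkyne, remains as a ring bond of the product, and N3-N8, a multiple bond of the azide, remains as a ring bond too. The bonds to the fluorine, to the sulfur and to both methyl groups stay as drawn throughout.

Energies are electronic, at B3LYP-D3(BJ)/def2-SVP in the gas phase, counted from the complex of the two partners; how far a bond has come means the share made of its change in Wiberg bond order between the path's two ends. The step has a barrier of 21.0 kcal/mol and a reaction energy of -63.0 kcal/mol. The saddle point has N1-C2 at 2.27 Å (bond order 0.24) and N8-C4 at 2.09 Å (bond order 0.33). At the saddle point the two forming bonds have come 22% of their way on the mean; its class, 145 steps computed alike, has a median of 22%, with eight of ten from 21% to 24%: this step lies at that median. Halved at the median of their reaction energies, -66.6 kcal/mol, these steps show a median of 21% at the saddle points of the more downhill half and of 22% in the other half: within a point of each other: in this class the two halves do not part; this step is of the less downhill half. Its class beside two others computed alike, in the order of their median reaction energies; each gives that median and the median of how far the bonds have come at the saddle points: this step's class, 145 steps: -66.6 kcal/mol, 22%; a ring closure of an alpha-diazoimine to a 1,2,3-triazole, 54 steps: -22.4 kcal/mol, 20%; a retro-Diels-Alder loss of an alkyne from a 7-oxanorbornadiene to a furan, 90 steps: +11.2 kcal/mol, 60%. In this step's class the bonds have come within 2 points of the class's median in eight of ten or more of the steps: so much to allow for on a next step of the class.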